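`[CH2:6]=[O+:5][O-:4].O=C(c1ccco1)[CH:3]=[CH2:7]`

The bonds to make, C6-C7 and O4-C3, and the double bonds to give up, C6-O5 and C7-C3, stand in the drawn reaction: `[CH2:6]=[O+:5][O-:4].O=C(c1ccco1)[CH:3]=[CH2:7]>>O=C(c1ccco1)[C@@H:3]1[O:4][O:5][CH2:6][CH2:7]1`. The step drawn here, read from left to right, is a 1,3-dipolar cycloaddition of a carbonyl oxide to an alkene. The molecule `[CH2:6]=[O+:5][O-:4]` is the parent carbonyl oxide, a chain of three atoms: C6, a methylene end with two hydrogens, is double-bonded to O5, which carries the formal positive charge, and O5 is singly bonded to O4, which carries the formal negative charge. Its partner `O=C(c1ccco1)[CH:3]=[CH2:7]` is a vinyl ketone. The carbonyl carbon is bonded to C3 and to a furan ring, at the ring carbon next to the ring oxygen. C3 holds one hydrogen and is double-bonded to C7, a methylene end. The product `O=C(c1ccco1)[C@@H:3]1[O:4][O:5][CH2:6][CH2:7]1` is a neutral five-membered ring of C3, O4, O5, C6 and C7, with O4 and O5 bonded to each other as a peroxide link. The new bond C6-C7 joins the two methylene ends, and the new bond O4-C3 joins the terminal oxygen to the carbon that bears the carbonyl group. C6-O5 drops to a single bond, and C7-C3 drops to a single bond. The formal charges on O5 and O4 are gone. C3 now carries four different groups and is drawn as one stereoisomer. The comparison is of electronic energies in the gas phase; reaction energies are differences between the separate, relaxed molecules of the two sides; the geometries come from B3LYP-D3(BJ)/def2-SVP and stay the same at both levels. This step's reaction energy reads -61.2 kcal/mol at B3LYP/def2-SVP and -65.6 kcal/mol at B3LYP-D3(BJ)/def2-SVP, a shift of -4.4 kcal/mol. Within the class, over 241 counted steps, the median shift is -5.2 kcal/mol, with eight of ten between -6.5 kcal/mol and -4.5 kcal/mol; this step is among those counted and lies over that span. For a further step in this class, take 5.2 kcal/mol off its reaction energy at B3LYP/def2-SVP to estimate the one at B3LYP-D3(BJ)/def2-SVP, give or take 1.3 kcal/mol, as far as that span reaches from the median; the margin tells how well the one level can stand in for the other in this class, not how accurate either is. On this step: -61.2 kcal/mol less 5.2 kcal/mol gives -66.4 kcal/mol, where B3LYP-D3(BJ)/def2-SVP gives -65.6 kcal/mol, a gap of 0.8 kcal/mol, inside the margin; a step beyond the span's end nearer the median can still lie inside the margin, which is the span's longer side.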